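I start at the reactant end, with every bond still as drawn. The molecule is `[H]/N=[CH:1]/[N+:7]([N-:2]C)=[CH2:5]`. I read it atom by atom. N7 is the central nitrogen and carries the positive formal charge. It holds three neighbours: the imine carbon C1, the methylene carbon C5 through a double bond, and N2. N2 carries the negative formal charge and a methyl group. C1 is the carbon of the imine group, doubly bonded to a nitrogen that bears a hydrogen.

Now the product, `[H]/N=[CH:1]/[N:2](C)[N:7]=[CH2:5]`. Here C1 sits on N2. N7 keeps N2 and keeps its double bond to C5, and the formal charges are gone. I write the whole change down: `[H]/N=[CH:1]/[N+:7]([N-:2]C)=[CH2:5]>>[H]/N=[CH:1]/[N:2](C)[N:7]=[CH2:5]`. The imine carbon moves from one nitrogen to the neighbouring one. N2-C1 forms. C1-N7 breaks. N2 and N7 stay bonded to each other throughout, and so C1, N2 and N7 are the three atoms I must watch.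

I set my questions. Where on the path does the transition state lie? How long are N2-C1 and C1-N7 there, and what are their bond orders? Do the bonds change in one go or in separate episodes? How high is the climb? Where does the energy stand once C1 has arrived on N2?

I need conventions in place. For the bonds, bond orders are Wiberg bond orders in the IAO basis. For the heights, energies are given in electronic energy at B3LYP-D3(BJ)/def2-SVP in the gas phase, unless something else is named, and a barrier is counted from the minimum at the reactant end of the path.

I walk toward the top and keep my eye on C1 between its two nitrogens. On the location of the saddle point, the transition state comes at 35% of the stretch of the path in which the bonds change. I look at both distances from C1 at that place: 35% into the stretch of the path in which the bonds change, the electronic energy at B3LYP-D3(BJ)/def2-SVP in the gas phase stands at 36.4 kcal/mol above the minimum at the reactant end of the path; N2-C1 is 1.72 Å long (bond order 0.51), C1-N7 is 1.56 Å long (0.68). I take the verdict on its position from the calculation: judged by how far the bond changes have come, the transition state is early.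

That settles the height too. The path's own top corresponds to a barrier of 36.4 kcal/mol in electronic energy above the minimum at the reactant end of the path at B3LYP-D3(BJ)/def2-SVP in the gas phase. A single-point energy on the same geometries yields a barrier of 35.9 kcal/mol in electronic energy above the minimum at the reactant end of the path at ωB97M-V/def2-TZVP//B3LYP-D3(BJ)/def2-SVP in the gas phase.

Next, the shape of the change. The computed bond orders say that along the path the bonds change in one stage. I note the midpoints of each bond as computed: N2-C1 is half changed at 37% of the stretch of the path in which the bonds change, and C1-N7 is half changed at 42% of that stretch.

One question is left. I move on to the product end and look at C1 again, now with N2 as its partner and N7 on the other side. There, 99% into the stretch of the path in which the bonds change, the electronic energy at B3LYP-D3(BJ)/def2-SVP in the gas phase stands at 16.4 kcal/mol below the minimum at the reactant end of the path; N2-C1 is 1.42 Å long (bond order 1.03), C1-N7 is 2.20 Å long (0.03).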